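How do the bonds of this selenium compound change when it comes apart, and how high is the barrier on the way?

Let us begin at the reactant end of the path, where the molecule stands as drawn: `C[Se@@:4](=[O:1])[CH:7]1CC(C#N)(C#N)[CH2:3]1`. It is a four-membered carbon ring, and one ring carbon carries two cyano groups. The selenium atom Se4 is bonded to a methyl group, to the oxygen O1 and to the ring carbon C7. Next to C7 in the ring stands C3, which holds the hydrogen H3 that we will follow. With labels on the reacting atoms, the whole change is written `C[Se@@:4](=[O:1])[CH:7]1CC(C#N)(C#N)[CH2:3]1>>C[Se:4][OH:1].N#CC1(C#N)C[CH:7]=[CH:3]1`.

As drawn, from left to right, this step is a selenoxide syn elimination.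

Compare the two sides atom by atom. H3-O1 forms, H3-C3 breaks and C7-Se4 breaks. On the drawn product side, C3-C7 rises to a double bond and Se4-O1 drops to a single bond. The methyl group stays on Se4, and the two cyano groups stay on their ring carbon. Selenium leaves as `C[Se:4][OH:1]`, and the carbon ring remains as `N#CC1(C#N)[CH:3]=[CH:7]C1`. The reacting atoms O1, H3, C3, C7 and Se4 form a ring of five atoms at the transition state.

Two conventions come next. Energies are given in electronic energy at B3LYP-D3(BJ)/def2-SVP in the gas phase and a barrier is counted from the minimum at the reactant end of the path, unless something else is named. The charges are IAO charges and the bond orders are of Wiberg's kind, in the IAO basis.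

Now take the atoms around H3, namely C3 and O1, and also the pair C7 and Se4. 24% of the way along the stretch of the path in which the bonds change, the electronic energy at B3LYP-D3(BJ)/def2-SVP in the gas phase lies 14.8 kcal/mol above the minimum at the reactant end of the path; H3-O1 measures 1.54 Å (bond order 0.18), H3-C3 measures 1.14 Å (0.74), C7-Se4 measures 2.34 Å (0.66).

Where does the transition state lie? 34% of the stretch of the path in which the bonds change lies before the transition state. The calculation gives this step a barrier that comes to 20.2 kcal/mol above the minimum at the reactant end of the path, in electronic energy at B3LYP-D3(BJ)/def2-SVP in the gas phase. Beside it stands a barrier that comes to 27.5 kcal/mol above the minimum at the reactant end of the path, in electronic energy at ωB97M-V/def2-TZVP//B3LYP-D3(BJ)/def2-SVP in the gas phase.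

Do H3-C3 and H3-O1 change together or one after the other? Along the path H3-C3 and H3-O1 change together. By what point of the stretch has each bond made half of its change? H3-O1 has made half of its change by 33% of the stretch of the path in which the bonds change; H3-C3 has made half of its change by 33% of that stretch; C7-Se4 has made half of its change by 38% of that stretch.

Then look again at O1, C3 and Se4 on the other side of the transition state. 76% of the way along the stretch of the path in which the bonds change, the electronic energy at B3LYP-D3(BJ)/def2-SVP in the gas phase lies 8.7 kcal/mol above the minimum at the reactant end of the path; H3-O1 measures 0.98 Å (bond order 0.81), H3-C3 measures 1.95 Å (0.06), C7-Se4 measures 2.79 Å (0.13).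

At 76% of that stretch the path is not yet at its end: the energy there lies 6.0 kcal/mol above the minimum at the product end of the path. The calculation finds a reaction energy that comes to 2.7 kcal/mol between the minima at the two ends of the path, in electronic energy at B3LYP-D3(BJ)/def2-SVP in the gas phase.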